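`C[Si:3]Cl.C[SiH:4](C)c1ccc(C(F)(F)F)cc1`

Si3-Si4 forms, Si3-H4 forms and Si4-H4 breaks: two bonds to make and one to give up, all in the step drawn as `C[Si:3]Cl.C[SiH:4](C)c1ccc(C(F)(F)F)cc1>>C[Si@H:3](Cl)[Si:4](C)(C)c1ccc(C(F)(F)F)cc1`. The step drawn here, read from left to right, is an insertion of a silylene into the Si-H bond of a hydrosilane. The silylene in this step bears a chlorine atom on its silicon.

Take nothing on trust, and begin with what the drawing itself can vouch for. On the left, Si3 carries two substituents, a methyl group and a chlorine atom. Si4 carries four: two methyl groups, a benzene ring and H4. That ring bears a trifluoromethyl group para to Si4. On the right, Si3 carries four substituents: the methyl group, the chlorine atom, the former H4 and Si4. Si4 keeps its two methyl groups and its ring. Si3 is the one atom that gains two bonds, and Si4 exchanges H4 for Si3. The carbon-silicon bonds and the silicon-chlorine bond stay as drawn.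

The drawing says which atoms end up joined. It is silent on the height of the way there, and on where along that way the saddle point lies. Numbers have to settle those matters, and numbers need their terms stated. Unless something else is named, barriers are counted from the complex of the two partners and given in electronic energy, in the gas phase, at B3LYP-D3(BJ)/def2-SVP. The charges are IAO charges and the bond orders are of Wiberg's kind, in the IAO basis.

How far apart do Si3 and Si4 stand on the way up, and how firmly is H4 held by each of them? Once 49% of the stretch of the path in which the bonds change lies behind, the electronic energy at B3LYP-D3(BJ)/def2-SVP in the gas phase has come to 6.7 kcal/mol above the complex of the two partners; Si3-Si4 measures 2.58 Å (bond order 0.38), Si3-H4 measures 1.80 Å (0.40), Si4-H4 measures 1.59 Å (0.53).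

Where, then, does the saddle point stand on that stretch? The transition state lies at 66% of the stretch of the path in which the bonds change.

How high is that saddle point, and what does a second method make of it? The calculation gives a barrier that comes to 9.3 kcal/mol in electronic energy above the complex of the two partners at B3LYP-D3(BJ)/def2-SVP in the gas phase, and beside it stands a barrier that comes to 7.4 kcal/mol in electronic energy above the complex of the two partners at ωB97M-V/def2-TZVP//B3LYP-D3(BJ)/def2-SVP in the gas phase.

How far have the changing bonds come at that saddle point? Judged by how far the bond changes have come at the transition state, 57% on average (under 40% early, over 60% late), the transition state is central; the per cent of the stretch says where it lies on the way, which is another measure. The path runs in one stage.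

And Si4-H4: does any of it survive near the close of the stretch, and what have Si3-Si4 and Si3-H4 become? Once 99% of the stretch of the path in which the bonds change lies behind, the electronic energy at B3LYP-D3(BJ)/def2-SVP in the gas phase has come to 4.5 kcal/mol below the complex of the two partners; Si3-Si4 measures 2.34 Å (bond order 0.86), Si3-H4 measures 1.54 Å (0.87), Si4-H4 measures 2.38 Å (0.04).

At 99% of that stretch the path is not yet at its end: the energy there lies 33.1 kcal/mol above the minimum at the product end of the path. The calculation arrives at a reaction energy that comes to -37.6 kcal/mol in electronic energy between the minima at the two ends of the path at B3LYP-D3(BJ)/def2-SVP in the gas phase.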